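The bonds to be made and broken are read off the reaction as drawn: `Clc1ccccc1[C:7]([CH:1]=[C:10]=[O:6])=[O:3].C[C:8]#[C:4]C>>C[c:8]1[o:3][c:7](-c2ccccc2Cl)[cH:1][c:10](=[O:6])[c:4]1C`. As drawn, from left to right, this step is a [4+2] cycloaddition of an alpha-oxoketene with an alkyne to a 4H-pyran-4-one.

Two bonds are new on the product side, O3-C8 and C10-C4, and no pair of atoms bonded on the left stands unbonded on the right. The left side holds two molecules. One of them, `[O:6]=[C:10]=[CH:1][C:7](=[O:3])c1ccccc1Cl`, contains a ketene unit, in which O6, C10 and C1 form a row of cumulated double bonds. C1 is singly bonded to C7, the carbon of a ketone group whose oxygen is O3. The other molecule, `C[C:8]#[C:4]C`, is an alkyne, with C8 and C4 as the two atoms of its triple bond. The right side holds one molecule, `C[c:8]1[o:3][c:7](-c2ccccc2Cl)[cH:1][c:10](=[O:6])[c:4]1C`, built on a six-membered ring. Read from O3, that ring passes through C7, C1, C10, C4 and C8 and closes back on O3. Each new bond joins a carbon of the alkyne to an atom of the other molecule: C8 takes O3, and C4 takes C10. O3-C7 drops to a single bond, and C7-C1 rises to a double bond. C1-C10 drops to a single bond. C8-C4 drops to a double bond. The ketone group of the product stands at C10, with O6 as its oxygen, and O3 is now the ether oxygen of the ring. Of the reacting atoms, C7 bears an ortho-chlorophenyl group and C1 bears one hydrogen. C8 and C4 each bear a methyl group.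

A single level serves throughout, B3LYP-D3(BJ)/def2-SVP in the gas phase, for geometries and harmonic frequencies too; each reaction energy is the difference between the separate, relaxed molecules of the two sides: what the product side has, less what the reactant side has; throughout this class two molecules become one; free energies are for ideal gases at 298.15 K, each species at 1 atm. The electronic reaction energy of this step, -60.9 kcal/mol, becomes -42.3 kcal/mol in free energy: the correction amounts to +18.6 kcal/mol. +15.0 kcal/mol is the entropy term by itself: two freely moving molecules have become one, which trades translation and rotation for vibration; beside the entropy term stands +3.6 kcal/mol of zero-point energy and thermal enthalpy. Over 22,021 computed steps of every class in which two molecules become one (up to 28 non-hydrogen atoms), the corrections centre on a median of +18.1 kcal/mol, with four in five between +16.1 kcal/mol and +19.7 kcal/mol; a step of an unknown class can go by this: add 18.1 kcal/mol to its electronic reaction energy, give or take 2.0 kcal/mol. That count is mostly of cycloadditions, though, and a whole class of any kind can lie outside its margin, often at about 15 kcal/mol. +18.8 kcal/mol is the median correction of 277 counted steps of this one class; four in five of them lie from +17.5 kcal/mol to +20.1 kcal/mol; the step told here stands inside that range. The reaction energy in free energy of a further step of this class is estimated by its electronic reaction energy plus 18.8 kcal/mol, the margin being 1.3 kcal/mol, as far as that range reaches from the median; neither margin says how accurate a reaction energy is at this level: each measures the spread of the correction. Worked on this step, the rule by the count of molecules gives -42.8 kcal/mol; computed: -42.3 kcal/mol; 0.5 kcal/mol apart, inside the count's margin of 2.0 kcal/mol. Worked with the class's median, -60.9 kcal/mol plus 18.8 kcal/mol comes to -42.1 kcal/mol, 0.2 kcal/mol from the computed -42.3 kcal/mol, inside the class's margin of 1.3 kcal/mol; on this step the class's rule is the closer of the two.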